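`Clc1ccc(/[CH:5]=[S+:7]/[O-:6])cc1.N#CC[C:4]#[CH:9]`

How far along its path does the saddle point of this step lie, and where does that place the step among its like?

As drawn, C5 of the sulfine carries a para-chlorophenyl group and one hydrogen, C4 of the alkyne carries a cyanomethyl group, and C9 carries one hydrogen: `Clc1ccc(/[CH:5]=[S+:7]/[O-:6])cc1.N#CC[C:4]#[CH:9]>>N#CC[C:4]1=[CH:9][C@H:5](c2ccc(Cl)cc2)[S:7][O:6]1`. In the sulfine, C5 holds the aryl ring directly, and the chlorine stands para to C5 on that ring. S7 has a formal plus charge and O6 a formal minus charge, and S7 is joined only to C5 and O6. In the alkyne, C4 and C9 are the two carbons of the triple bond. C9 is the open end, with its hydrogen as the one substituent. C4 is the inner end, joined to a methylene carbon, and the cyano group sits on that methylene. The chlorine and the cyano group both stand outside the reacting atoms, and each keeps its place from reactants to product.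

The step drawn here, read from left to right, is a 1,3-dipolar cycloaddition of a sulfine (a thiocarbonyl oxide) to an alkyne.

Two bonds form. The new bond C5-C9 joins the aryl-bearing carbon of the sulfine to the hydrogen-bearing end of the alkyne, and the new bond O6-C4 joins the oxygen to the alkyne carbon that holds the cyanomethyl group. C5-S7 drops to a single bond. C9-C4 goes from the triple bond of the alkyne to the double bond of the product. O6-S7 is drawn as a single bond on both sides, and the formal charges on S7 and O6 are absent from the drawn product. At the saddle point, C5, S7, O6, C4 and C9 form a ring of five atoms.

In the product, C4 holds O6, the methylene carbon and its double bond to C9. C9 keeps its hydrogen. C5 now holds S7, C9, the aryl ring and its hydrogen, and it is drawn as a stereocentre of one configuration. The path from the saddle point down to both ends tells how far C5-C9 and O6-C4 have come at the top.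

Counted from the complex of the two partners, the energies are electronic, at B3LYP-D3(BJ)/def2-SVP in the gas phase; how far a bond has come is measured by the share made of its change in Wiberg bond order from end to end of the path. 15.2 kcal/mol up to the saddle point, -57.5 kcal/mol from end to end of the path. The saddle point in numbers: C5-C9 2.18 Å (bond order 0.35) and O6-C4 2.16 Å (bond order 0.28). The 405 steps of its class, computed alike, have a median of 30% for how far the two forming bonds have come at the saddle point, and eight of ten lie between 28% and 31%; here it is 30% on the mean: this step lies at that median. Up to a reaction energy of -57.5 kcal/mol, their median, these steps make up the more downhill half, with saddle points at a median of 29%; the other half at 30%: in this class the two halves do not part clearly; this step is of the more downhill half. Over 87 classes computed alike the classes' saddle points lie at a median of 27% in the most downhill third of the classes, by their median reaction energies (-107.9 kcal/mol to -31.5 kcal/mol), of 39% in the middle third and of 51% in the third at the uphill end (-9.5 kcal/mol to +39.7 kcal/mol); this step's class, at -57.5 kcal/mol, stands in the first third; for related steps textbooks know this direction, the more downhill the earlier the saddle point, as the Hammond postulate. The def2-SVP basis is too small for the bonds of oxidised sulfur. With the geometries unchanged, a better level, ωB97M-V/def2-TZVP, gives this step a barrier of 22.0 kcal/mol and a reaction energy of -50.4 kcal/mol. At ωB97M-V/def2-TZVP the median reaction energy for this step's class would be about -50 kcal/mol in place of -57.5 kcal/mol.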